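`c1ccc([C:6]#[N+:5][S-:1])cc1.Fc1c(F)c(F)c([CH:3]=[CH2:8])c(F)c1F`

A phenyl ring sits on C6 of `c1ccc([C:6]#[N+:5][S-:1])cc1`, where a chain runs from C6 through N5 to S1, with the formal positive charge on N5 and the formal negative charge on S1. In `Fc1c(F)c(F)c([CH:3]=[CH2:8])c(F)c1F` a pentafluorophenyl ring sits on C3, and C3 is joined by a double bond to C8, a methylene end that bears no group beyond its hydrogens. C6 and S1 are the two ends of the chain, and each must find one alkene carbon, which allows two orientations. On the substituted carbon at carbon path, `c1ccc([C:6]#[N+:5][S-:1])cc1.Fc1c(F)c(F)c([CH:3]=[CH2:8])c(F)c1F>>Fc1c(F)c(F)c([C@@H:3]2[C:6](c3ccccc3)=[N:5][S:1][CH2:8]2)c(F)c1F`, the bonds C6-C3 and S1-C8 form. On the substituted carbon at sulfur path, `c1ccc([C:6]#[N+:5][S-:1])cc1.Fc1c(F)c(F)c([CH:3]=[CH2:8])c(F)c1F>>Fc1c(F)c(F)c([C@H:3]2[S:1][N:5]=[C:6](c3ccccc3)[CH2:8]2)c(F)c1F`, the bonds C6-C8 and S1-C3 form. C3-C8 drops to a single bond and N5-C6 from a triple to a double bond on both paths, and N5 stays joined to C6 and to S1. Either way a five-membered ring results that holds sulfur and nitrogen side by side: `Fc1c(F)c(F)c([C@H:3]2[CH2:8][S:1][N:5]=[C:6]2c2ccccc2)c(F)c1F` on one path and `Fc1c(F)c(F)c([C@@H:3]2[CH2:8][C:6](c3ccccc3)=[N:5][S:1]2)c(F)c1F` on the other. The former has the two ring-bearing carbons C3 and C6 bonded to each other; in the latter, the methylene carbon C8 stands between them and C3 is bonded to sulfur.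

From these structures the forecaster reasoned that the large, soft S1 would accept a long bonding distance. It reasoned that C6 would demand a closer approach because it carries the phenyl ring. The forecaster judged that pairing C3 with C6 would be the worst arrangement, with the pentafluorophenyl ring placed next to the phenyl ring. Bringing the unsubstituted C8 to C6 should suit that end better, and C3 should then meet S1 where extra size would cost little. The forecaster thought that the pentafluorophenyl ring would also help C3 take on negative or radical character if C6-C8 formed ahead of S1-C3. The forecaster reasoned that fluorination of the ring and frontier orbitals of comparable size at carbon and sulfur should limit the separation of the two paths. The forecaster expected that the substituted carbon at sulfur path would have the lower barrier.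

Unless the sentence names something else, read every energy as electronic energy at ωB97M-V/def2-TZVP on geometries from B3LYP-D3(BJ)/def2-SVP in the gas phase and every barrier as measured from the separated molecules. Turning to the barriers, the blind forecast that the substituted carbon at sulfur path would have the lower barrier does not hold: the barrier in electronic energy above the separated molecules at ωB97M-V/def2-TZVP//B3LYP-D3(BJ)/def2-SVP in the gas phase on the substituted carbon at carbon path, 4.5 kcal/mol, is lower than that on the substituted carbon at sulfur path, 6.5 kcal/mol. The blind forecast of 2.0 kcal/mol for the gap by which the substituted carbon at sulfur path would lie below the other, both barriers taken in electronic energy above the separated molecules at ωB97M-V/def2-TZVP//B3LYP-D3(BJ)/def2-SVP in the gas phase, came out 4.0 kcal/mol too large. In the calculation, the barrier in electronic energy above the separated molecules at ωB97M-V/def2-TZVP//B3LYP-D3(BJ)/def2-SVP in the gas phase of the substituted carbon at sulfur path lies 2.0 kcal/mol above that of the substituted carbon at carbon path, and the substituted carbon at carbon path is favoured over the substituted carbon at sulfur path, of the paths computed. The levels tried divide on this verdict, and it stands here at ωB97M-V/def2-TZVP. The barrier in electronic energy above the separated molecules at B3LYP-D3(BJ)/def2-SVP in the gas phase on the substituted carbon at carbon path, 1.0 kcal/mol, and that on the substituted carbon at sulfur path, 1.5 kcal/mol, are about the same.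

Next come the saddle points themselves. The charges are IAO charges and the bond orders are of Wiberg's kind, in the IAO basis, at B3LYP-D3(BJ)/def2-SVP. One optimised structure has C6-C3 at 2.27 Å and S1-C8 at 2.50 Å at the transition state of the substituted carbon at carbon path. The other has C6-C8 at 2.21 Å and S1-C3 at 2.85 Å at the transition state of the substituted carbon at sulfur path. The transition state is early in both paths. Beyond the saddle points lie the two ring products, and the reaction energy in electronic energy between the separate, relaxed molecules of the two sides at ωB97M-V/def2-TZVP//B3LYP-D3(BJ)/def2-SVP in the gas phase on the substituted carbon at carbon path, -50.4 kcal/mol, and that on the substituted carbon at sulfur path, -50.9 kcal/mol, are about the same.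

The charges at the saddle points remain to be compared, beginning with the carbon end of the chain and going on to sulfur. The charge on C6 at the transition state of the substituted carbon at carbon path, 0.12 e, and that at the transition state of the substituted carbon at sulfur path, 0.12 e, are about the same. The charge on S1 at the transition state of the substituted carbon at sulfur path, 0.03 e, is more negative than that at the transition state of the substituted carbon at carbon path, 0.09 e. Does the charge on S1 go along with the barrier in this pair? In this pair the lower barrier in electronic energy above the separated molecules at ωB97M-V/def2-TZVP//B3LYP-D3(BJ)/def2-SVP in the gas phase goes with the more positive charge on S1 at the transition state.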